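How high is the barrier for turning `[C-:7]#[N+:6][c:5]1ccccc1C1CC1` into `N#Cc1ccccc1C1CC1`, and is there just one number for it?

Start with what the drawing shows. C5 is a carbon of a benzene ring, and it carries N6, which is triple-bonded to the terminal atom C7. N6 bears a formal positive charge and C7 a formal negative one. On the ring carbon next to C5 sits a cyclopropyl group. That group is bonded to neither N6 nor C7. In the product, C7 is bonded to C5 and N6 is the terminal atom. The C5-N6 bond breaks and the C5-C7 bond forms.

As drawn, from left to right, this step is a rearrangement of an isocyanide to a nitrile.

The forecaster pictured C5 bridging N6 and C7 at the saddle point. It reasoned that the bond to nitrogen would be largely broken before the bond to carbon was made. The forecaster expected the benzene ring to ease that bridged arrangement through its pi system. The cyclopropyl group should take no part in the bond changes, and its small effects on the barrier should nearly cancel. The forecaster judged the product markedly more stable than the reactant. The reaction was expected to run downhill, with the cyclopropyl group changing that very little.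

Before any energy comes the convention: barriers are counted from the reactant at its lowest located minimum; unless something else is named they are given in electronic energy, in the gas phase, at ωB97M-V/def2-TZVP//B3LYP-D3(BJ)/def2-SVP. For this step the calculation gives a barrier of 37.0 kcal/mol in electronic energy above the reactant at its lowest located minimum at ωB97M-V/def2-TZVP//B3LYP-D3(BJ)/def2-SVP in the gas phase. The blind forecast of 38.0 kcal/mol for the barrier in electronic energy above the reactant at its lowest located minimum at ωB97M-V/def2-TZVP//B3LYP-D3(BJ)/def2-SVP in the gas phase lies 1.0 kcal/mol over the calculated value and counts as a hit.

The two sides of the step differ by a reaction energy of -20.2 kcal/mol in electronic energy between the separate, relaxed molecules of the two sides at ωB97M-V/def2-TZVP//B3LYP-D3(BJ)/def2-SVP in the gas phase. The blind forecast of -20.0 kcal/mol for the reaction energy in electronic energy between the separate, relaxed molecules of the two sides at ωB97M-V/def2-TZVP//B3LYP-D3(BJ)/def2-SVP in the gas phase lies 0.2 kcal/mol over the calculated value and counts as a hit.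

Now for your second question. Other numbers for the same saddle point come from changing the method while the geometries stay put. With the saddle point and the minima on both sides kept as optimised at B3LYP-D3(BJ)/def2-SVP, the barrier in electronic energy above the reactant at its lowest located minimum in the gas phase comes to 42.1 kcal/mol at B3LYP-D3(BJ)/def2-SVP, 39.3 kcal/mol at B3LYP-D3(BJ)/def2-TZVP, 38.3 kcal/mol at M06-2X/6-31G(d), 41.1 kcal/mol at PBE0-D3(BJ)/def2-SVP and 37.0 kcal/mol at ωB97M-V/def2-TZVP.

Take the changes one at a time. Going from B3LYP-D3(BJ)/def2-SVP to B3LYP-D3(BJ)/def2-TZVP//B3LYP-D3(BJ)/def2-SVP, in electronic energy in the gas phase, lowers the barrier, counted from the reactant at its lowest located minimum, by 2.8 kcal/mol. Next, going from B3LYP-D3(BJ)/def2-SVP to M06-2X/6-31G(d)//B3LYP-D3(BJ)/def2-SVP, in electronic energy in the gas phase, lowers the barrier, counted from the reactant at its lowest located minimum, by 3.8 kcal/mol. The third comparison runs like this: going from B3LYP-D3(BJ)/def2-SVP to PBE0-D3(BJ)/def2-SVP//B3LYP-D3(BJ)/def2-SVP, in electronic energy in the gas phase, moves the barrier, counted from the reactant at its lowest located minimum, by 1.0 kcal/mol, which counts as about the same.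

Last comes the medium, with four cases to go through. To begin with, going from the gas phase to a conductor-like polarizable continuum model of acetonitrile at B3LYP-D3(BJ)/def2-SVP, in electronic energy, moves the barrier, counted from the reactant at its lowest located minimum, by 0.0 kcal/mol, which counts as about the same. With the second model of that solvent, going from the gas phase to the SMD (solvation model based on density) continuum model of acetonitrile at B3LYP-D3(BJ)/def2-SVP, in electronic energy, moves the barrier, counted from the reactant at its lowest located minimum, by 0.5 kcal/mol, which counts as about the same. Turning to the other solvent, going from the gas phase to a conductor-like polarizable continuum model of toluene at B3LYP-D3(BJ)/def2-SVP, in electronic energy, moves the barrier, counted from the reactant at its lowest located minimum, by 0.1 kcal/mol, which counts as about the same. The final case is this: going from the gas phase to the SMD (solvation model based on density) continuum model of toluene at B3LYP-D3(BJ)/def2-SVP, in electronic energy, moves the barrier, counted from the reactant at its lowest located minimum, by 0.2 kcal/mol, which counts as about the same.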